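`C[N+:4](C)([O-:6])[CH2:9]/[CH:8]=[CH:3]/C(F)(F)F`

Bonds to make and break: C3-O6 and C9-N4, in `C[N+:4](C)([O-:6])[CH2:9]/[CH:8]=[CH:3]/C(F)(F)F>>C[N:4](C)[O:6][C@@H:3](C(F)(F)F)[CH:8]=[CH2:9]`. As drawn, from left to right, this step is a [2,3]-Meisenheimer rearrangement of an allylic amine oxide. The reactant, `C[N+:4](C)([O-:6])[CH2:9]/[CH:8]=[CH:3]/C(F)(F)F`, has N4 bonded to two methyl groups, to O6 and to the methylene carbon C9, with a formal plus on N4 and a formal minus on O6. The chain runs from C9 through C8 to C3, and the C3-C8 double bond is drawn trans, with C9 on one side and the trifluoromethyl group on the other. C3 is the carbon bearing that trifluoromethyl group. C3-O6 is the new bond, joining the oxide oxygen to that carbon. C9-N4 breaks, which takes the chain off nitrogen at its methylene end. C3-C8 drops to a single bond and C8-C9 rises to a double bond, giving a terminal vinyl group on C3. In the product, `[CH2:9]=[CH:8][C@@H:3]([O:6][N:4](C)C)C(F)(F)F`, O6 links N4 and C3, and neither atom carries a formal charge. C3 now bears hydrogen, the trifluoromethyl group, O6 and C8, four different substituents, and it is drawn with one defined configuration. Barriers are heights above the reactant at its lowest located minimum; the geometries are those optimised in the gas phase, and a solvent model enters by single-point energies on them; the level is B3LYP-D3(BJ)/def2-SVP throughout, and the kind of energy is electronic. For this step the calculation gives a barrier of 9.8 kcal/mol in the gas phase and of 13.8 kcal/mol in a conductor-like polarizable continuum model of acetonitrile, and the shift is +4.0 kcal/mol. With 91 steps of this class counted, eight of ten shifts lie from +2.1 kcal/mol to +5.6 kcal/mol, around a median of +4.3 kcal/mol; this step does not belong to those counted and lies within that span. If a further step of this class is in question, the estimate of the barrier in the conductor-like model of acetonitrile is the value in the gas phase plus 4.3 kcal/mol; the margin on that is 2.2 kcal/mol (so far does the span reach from its median); the margin tells how well the one medium's barrier can stand in for the other's, nothing on the continuum model's accuracy; the margin of this class is larger than half of its median shift (2.2 kcal/mol against 4.3 kcal/mol): in eight of ten counted steps the barrier shifts the same way, by +2.1 kcal/mol at one end and +5.6 kcal/mol at the other, so the class gives the direction and not the size. Carried out on this step, the rule gives 9.8 kcal/mol plus 4.3 kcal/mol, that is 14.1 kcal/mol; the calculation in the conductor-like model of acetonitrile gives 13.8 kcal/mol, and that leaves 0.3 kcal/mol, inside the margin; without the 4.3 kcal/mol of the rule the gap is 4.0 kcal/mol. With the geometries unchanged, a better level, ωB97M-V/def2-TZVP, gives this step a gas-phase barrier of 20.3 kcal/mol.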